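`O=[C:8]=[CH:2]Br.CC[CH:6]=[O:1]`

A bromine atom and a hydrogen atom sit on C2 of bromoketene, `O=[C:8]=[CH:2]Br`. C2 is double-bonded to C8, and C8 carries one further atom, a terminal oxygen, also through a double bond. The molecule is thus a chain of two carbons and one oxygen with two double bonds in a row. An ethyl group and a hydrogen atom sit on C6 of propanal, `CC[CH:6]=[O:1]`, and C6 is double-bonded to O1. O1 carries nothing else.

The two molecules join at two places. C2-C6 forms between the bromine-bearing carbon and the aldehyde carbon, and C8-O1 forms between the central ketene carbon and the aldehyde oxygen. C2-C8 drops to a single bond, and C6-O1 drops to a single bond. Every atom of both molecules is still present in the product, `CC[C@@H:6]1[C@@H:2](Br)[C:8](=O)[O:1]1`.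

The product holds a four-membered ring of three carbons and one oxygen. The bromine and its hydrogen remain on C2, which now stands in the ring between C6 and C8. The ethyl group and its hydrogen remain on C6, which now has O1 as its other ring neighbour. C8 keeps its terminal oxygen as a carbonyl group outside the ring, and O1 beside it makes the ring a cyclic ester. The bromine and the ethyl group therefore stand on neighbouring ring carbons. Counting neighbours, C2 goes from three to four, and so does C6. C8 goes from two to three, and O1 from one to two. C2 and C6 each carry four different groups in the product, and both are drawn with a defined configuration.

As drawn, this reaction is a [2+2] cycloaddition of a ketene with a carbonyl compound to a beta-lactone; a card of that class is counted over 30 such reactions that we have computed ourselves, each with a path that joins its two ends; all of them pair a monosubstituted ketene with an aliphatic aldehyde, come from parent structures in which the group on the ketene's end carbon and the group on the aldehyde's carbonyl carbon are varied, and have 7 to 9 non-hydrogen atoms in all. The level is ωB97M-V/def2-TZVP//B3LYP-D3(BJ)/def2-SVP in the gas phase, the energies are electronic, and a barrier counts from the separated molecules. The card's median barrier is 18.2 kcal/mol, and eight of ten of its barriers lie between 11.7 kcal/mol and 23.1 kcal/mol. The card's test on itself: each member is left out in turn and given the median of the others; the mean absolute error is 3.0 kcal/mol, and 50% of the estimates lie within two kcal/mol. Left out in its turn, this reaction is given 18.2 kcal/mol. Its calculated barrier is 18.3 kcal/mol. This barrier lies inside the span in which eight of ten of the card's barriers lie. The estimate is 0.1 kcal/mol too low; this miss is smaller than the card's mean error, 3.0 kcal/mol. At the saddle point, C2-C6: between 2.32 Å and 2.46 Å in eight of ten of the card's reactions, 2.40 Å by the card's estimate, 2.39 Å in the calculation; C8-O1: between 1.59 Å and 1.80 Å in eight of ten of the card's reactions, 1.75 Å by the card's estimate, 1.71 Å in the calculation. As judged by how far its bonds have changed, the saddle point is early.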